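The bonds that have to be made and broken stand in the drawn reaction, `C[S:1](C)=O.C1CCC([C:2](=[O:8])[O:9][OH:3])C1>>C[S:1](C)(=O)=[O:3].C1CCC([C:2]([OH:8])=[O:9])C1`: S1-O3 and H3-O8 form, while O3-H3 and O3-O9 break. O3 ends up on sulfur S1, and H3 ends up on O8, the atom that starts as the carbonyl oxygen. Within the same acid fragment, C2-O8 drops to a single bond and O9-C2 rises to a double bond. The five-membered carbon ring and the two methyl groups on S1 stay as drawn on both sides. As drawn, from left to right, this step is an oxidation of a sulfoxide to a sulfone by a peracid.

The saddle point and the minima on both sides of it were optimised at B3LYP-D3(BJ)/def2-SVP, and each further level named below is a single point on those geometries. Two questions are open for this one saddle point. How high is the barrier at each level, and how far does each level stand from the geometry's own? The level is B3LYP-D3(BJ)/def2-SVP in the gas phase and the energies are given in electronic energy, unless something else is named; a barrier is counted from the separated molecules. For the transfer of O3 to S1, the calculation arrives at a 6.1 kcal/mol barrier in electronic energy above the separated molecules at B3LYP-D3(BJ)/def2-SVP in the gas phase. The step as a whole comes with a reaction energy of -53.2 kcal/mol in electronic energy between the separate, relaxed molecules of the two sides at B3LYP-D3(BJ)/def2-SVP in the gas phase.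

The first change of level takes the dispersion term away and keeps the basis set, which leads to B3LYP/def2-SVP. This single point places the saddle point at a 9.8 kcal/mol barrier in electronic energy above the separated molecules at B3LYP/def2-SVP//B3LYP-D3(BJ)/def2-SVP in the gas phase. Going from B3LYP-D3(BJ)/def2-SVP to B3LYP/def2-SVP//B3LYP-D3(BJ)/def2-SVP, in electronic energy in the gas phase, raises the barrier, counted from the separated molecules, by 3.7 kcal/mol. For the step as a whole it yields a reaction energy of -52.4 kcal/mol in electronic energy between the separate, relaxed molecules of the two sides at B3LYP/def2-SVP//B3LYP-D3(BJ)/def2-SVP in the gas phase.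

The second change restores the dispersion term and replaces the basis set, which leads to B3LYP-D3(BJ)/def2-TZVP. Here the saddle point stands at a 6.9 kcal/mol barrier in electronic energy above the separated molecules at B3LYP-D3(BJ)/def2-TZVP//B3LYP-D3(BJ)/def2-SVP in the gas phase. Going from B3LYP-D3(BJ)/def2-SVP to B3LYP-D3(BJ)/def2-TZVP//B3LYP-D3(BJ)/def2-SVP, in electronic energy in the gas phase, moves the barrier, counted from the separated molecules, by 0.8 kcal/mol, which counts as about the same. The two sides of the step are then separated by a reaction energy of -68.8 kcal/mol in electronic energy between the separate, relaxed molecules of the two sides at B3LYP-D3(BJ)/def2-TZVP//B3LYP-D3(BJ)/def2-SVP in the gas phase.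

Two levels remain, each on that same basis set with another functional. Of the two, PBE0-D3(BJ)/def2-TZVP comes next. Its single point yields a 10.1 kcal/mol barrier in electronic energy above the separated molecules at PBE0-D3(BJ)/def2-TZVP//B3LYP-D3(BJ)/def2-SVP in the gas phase. Going from B3LYP-D3(BJ)/def2-SVP to PBE0-D3(BJ)/def2-TZVP//B3LYP-D3(BJ)/def2-SVP, in electronic energy in the gas phase, raises the barrier, counted from the separated molecules, by 4.0 kcal/mol. The step as a whole now carries a reaction energy of -71.8 kcal/mol in electronic energy between the separate, relaxed molecules of the two sides at PBE0-D3(BJ)/def2-TZVP//B3LYP-D3(BJ)/def2-SVP in the gas phase.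

The remaining level is M06-2X/def2-TZVP. Its single point yields a 21.2 kcal/mol barrier in electronic energy above the separated molecules at M06-2X/def2-TZVP//B3LYP-D3(BJ)/def2-SVP in the gas phase. The step as a whole carries a reaction energy of -70.6 kcal/mol in electronic energy between the separate, relaxed molecules of the two sides at M06-2X/def2-TZVP//B3LYP-D3(BJ)/def2-SVP in the gas phase. Going from B3LYP-D3(BJ)/def2-SVP to M06-2X/def2-TZVP//B3LYP-D3(BJ)/def2-SVP, in electronic energy in the gas phase, raises the barrier, counted from the separated molecules, by 15.1 kcal/mol. Outside that comparison, ωB97M-V/def2-TZVP, which benchmarks usually find more accurate, gives this step a barrier of 18.0 kcal/mol on the same geometries.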